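The reactant `C/[C:7]([C:6](=[O:1])[OH:5])=[C:9](\N)O` carries a carboxylic acid group on C7: C6 is its carbon, O1 its doubly bonded oxygen, O5 its hydroxyl oxygen. C7 also bears a methyl group and is doubly bonded to C9, and C9 holds an amino group and a hydroxyl group. In the product `C[C:7](=[C:6]=[O:1])[C:9](N)(O)[OH:5]` the hydroxyl oxygen O5 sits on C9, which now carries an amino group and two hydroxyl groups.

Which bonds have to change? C9-O5 forms and C6-O5 breaks. C9-C7 drops to a single bond, and C6-C7 rises to a double bond, so that C7, C6 and O1 are drawn as a cumulated chain. The reacting atoms C6, C7, C9 and O5 form a ring of four atoms at the transition state.

What would one expect from these structures alone? The forecaster reasoned that all changes pass through this one four-membered arrangement, so the path should run through a single transition state with no hidden plateau. The forecaster argued that the four-center geometry would give poor orbital overlap and that O5 would have to give up a strong bond to the acyl carbon ahead of the new bond being made. It reasoned that the amino and hydroxyl groups on C9 would leave that carbon a poor destination for an oxygen. The forecaster judged that the product should lie high above the reactant, so the transition state was expected to be late. The forecaster thought that C6-O5 would have to lengthen so that O5 could reach C9, so it expected the breaking to run ahead of the forming. From the cost of the four-center shift and the unfavourable product it expected a high barrier.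

Two conventions come in ahead of the numbers. On the energies, what follows is electronic energy at B3LYP-D3(BJ)/def2-SVP in the gas phase wherever nothing else is named, with each barrier counted from the minimum at the reactant end of the path. On the bonds, bond orders are Wiberg bond orders in the IAO basis and charges are IAO charges.

Where do O5 and its two carbon neighbours stand at the start of the stretch? The calculation gives that at 1% of the stretch of the path in which the bonds change the electronic energy at B3LYP-D3(BJ)/def2-SVP in the gas phase is 41.7 kcal/mol above the minimum at the reactant end of the path, with C9-O5 at 2.32 Å (bond order 0.05), C6-O5 at 1.43 Å (0.90).

The next thing to look at is the distance from O5 to each of the two carbons at the middle of the stretch. There the calculation gives that at 50% of that stretch the energy is 56.0 kcal/mol, with C9-O5 at 1.82 Å (bond order 0.45), C6-O5 at 1.75 Å (0.49).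

Where does the transition state lie? According to the calculation, the transition state comes at 50% of the stretch of the path in which the bonds change. On its position, the blind forecast that the transition state would be late does not hold: judged by how far the bond changes have come, the transition state is central.

Do the two bonds to O5 change in a sequence? For the one bond the calculation gives that C6-O5 is half changed at 50% of the stretch of the path in which the bonds change, and for the other that C9-O5 is half changed at 51% of that stretch. On the sequence, the blind forecast that C6-O5 would change before C9-O5 along the path stays open: the calculation does not settle it.

What is the shape of the path? On this point, the forecast that the path would run in one stage holds: along the path the bonds change in one stage.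

How high is the climb? The calculation gives a barrier of 56.0 kcal/mol in electronic energy above the minimum at the reactant end of the path at B3LYP-D3(BJ)/def2-SVP in the gas phase. On the same geometries the calculation gives a barrier of 53.6 kcal/mol in electronic energy above the minimum at the reactant end of the path at ωB97M-V/def2-TZVP//B3LYP-D3(BJ)/def2-SVP in the gas phase. On the height, the blind forecast of 57.0 kcal/mol for the barrier in electronic energy above the minimum at the reactant end of the path at B3LYP-D3(BJ)/def2-SVP in the gas phase came out 1.0 kcal/mol too high, which counts as a hit.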